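`CO[C:3]1=[CH:9][C@:7](C)([C:4](C)=O)[CH:5]=[CH:2]1`

I start with the drawing. The ring has five carbons. C7 is the quaternary centre: it carries a methyl group and an acetyl group, bound through C4. C3 carries a methoxy group. C5 is a ring neighbour of C7 and holds a hydrogen. The reaction as drawn is `CO[C:3]1=[CH:9][C@:7](C)([C:4](C)=O)[CH:5]=[CH:2]1>>CO[C:3]1=[CH:2][C@@H:5]([C:4](C)=O)[C:7](C)=[CH:9]1`. As drawn, from left to right, this step is a [1,5]-sigmatropic shift of an acyl group around a cyclopentadiene ring. The acetyl group moves from C7 to C5, so C4-C7 breaks and C4-C5 forms. The ring double bonds shift as well. C7-C9 rises to a double bond, and C2-C3 rises to a double bond. C5-C2 drops to a single bond, and C3-C9 drops to a single bond.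

How high is the saddle point between these two structures? Is that one number, or several? What does each choice of energy give? I fix the convention now. The level is ωB97M-V/def2-TZVP//B3LYP-D3(BJ)/def2-SVP in the gas phase and the energies are given in electronic energy, unless something else is named; a barrier is counted from the reactant at its lowest located minimum. The calculation gives a barrier in electronic energy above the reactant at its lowest located minimum at ωB97M-V/def2-TZVP//B3LYP-D3(BJ)/def2-SVP in the gas phase that comes to 24.4 kcal/mol.

Now I go through the kinds of energy, one at a time. Zero-point energy is the vibrational energy a molecule keeps even at absolute zero. I note a barrier in electronic energy with zero-point energy above the reactant at its lowest located minimum at ωB97M-V/def2-TZVP//B3LYP-D3(BJ)/def2-SVP in the gas phase that comes to 23.4 kcal/mol. Enthalpy is my next stop. I write down a barrier in enthalpy above the reactant at its lowest located minimum at ωB97M-V/def2-TZVP//B3LYP-D3(BJ)/def2-SVP in the gas phase that comes to 23.2 kcal/mol. Free energy comes next, and I take a barrier in free energy (harmonic, 1 atm) above the reactant at its lowest located minimum at ωB97M-V/def2-TZVP//B3LYP-D3(BJ)/def2-SVP in the gas phase that comes to 24.1 kcal/mol. Then I change the treatment of the low modes, and I have a barrier in free energy (low modes after Grimme, 1 atm) above the reactant at its lowest located minimum at ωB97M-V/def2-TZVP//B3LYP-D3(BJ)/def2-SVP in the gas phase that comes to 23.7 kcal/mol. The standard state is the remaining switch. With the harmonic treatment, I have a barrier in free energy (harmonic, 1 M) above the reactant at its lowest located minimum at ωB97M-V/def2-TZVP//B3LYP-D3(BJ)/def2-SVP in the gas phase that comes to 24.1 kcal/mol. With both switches thrown, I have a barrier in free energy (low modes after Grimme, 1 M) above the reactant at its lowest located minimum at ωB97M-V/def2-TZVP//B3LYP-D3(BJ)/def2-SVP in the gas phase that comes to 23.7 kcal/mol.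

Now I keep the geometries and swap the method. On the geometries optimised at B3LYP-D3(BJ)/def2-SVP, the saddle point's and those of the minima on both sides, the barrier in electronic energy above the reactant at its lowest located minimum in the gas phase comes to 21.4 kcal/mol at B3LYP-D3(BJ)/def2-SVP, 22.8 kcal/mol at M06-2X/6-311+G(d,p), 22.5 kcal/mol at M06-2X/def2-TZVP and 24.4 kcal/mol at ωB97M-V/def2-TZVP. I compare each with the level of the geometry. Here, going from B3LYP-D3(BJ)/def2-SVP to M06-2X/6-311+G(d,p)//B3LYP-D3(BJ)/def2-SVP, in electronic energy in the gas phase, raises the barrier, counted from the reactant at its lowest located minimum, by 1.4 kcal/mol. Next, going from B3LYP-D3(BJ)/def2-SVP to M06-2X/def2-TZVP//B3LYP-D3(BJ)/def2-SVP, in electronic energy in the gas phase, raises the barrier, counted from the reactant at its lowest located minimum, by 1.1 kcal/mol.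

What does a continuum solvent do to the barrier? I take the models in turn. Here, going from the gas phase to a conductor-like polarizable continuum model of acetonitrile at B3LYP-D3(BJ)/def2-SVP, in electronic energy, moves the barrier, counted from the reactant at its lowest located minimum, by 0.5 kcal/mol, which counts as about the same. Next, going from the gas phase to the SMD (solvation model based on density) continuum model of acetonitrile at B3LYP-D3(BJ)/def2-SVP, in electronic energy, moves the barrier, counted from the reactant at its lowest located minimum, by 0.3 kcal/mol, which counts as about the same. Then, going from the gas phase to a conductor-like polarizable continuum model of toluene at B3LYP-D3(BJ)/def2-SVP, in electronic energy, moves the barrier, counted from the reactant at its lowest located minimum, by 0.3 kcal/mol, which counts as about the same. Finally, going from the gas phase to the SMD (solvation model based on density) continuum model of toluene at B3LYP-D3(BJ)/def2-SVP, in electronic energy, moves the barrier, counted from the reactant at its lowest located minimum, by 0.1 kcal/mol, which counts as about the same.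

Where does the step lead? The step has a reaction energy in electronic energy between the minima at the two ends of the path at B3LYP-D3(BJ)/def2-SVP in the gas phase that comes to -6.4 kcal/mol. It also has a reaction energy in electronic energy between the minima at the two ends of the path at ωB97M-V/def2-TZVP//B3LYP-D3(BJ)/def2-SVP in the gas phase that comes to -6.4 kcal/mol.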